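The reactant `CC(=O)OC[C:8]1=[C:6](C)[N:10](C)[C:2](=[O:4])[C:7]1=[O:3]` is a five-membered ring that holds one nitrogen and two adjacent carbonyl carbons. C2 carries O4 as a carbonyl oxygen and lies between N10 and C7, while C7 carries O3 as a carbonyl oxygen and is bonded to C8. N10 and C6 each bear a methyl group, C8 bears an acetoxymethyl group, and C6 and C8 share the ring double bond. The step is drawn as `CC(=O)OC[C:8]1=[C:6](C)[N:10](C)[C:2](=[O:4])[C:7]1=[O:3]>>CC(=O)OC[C:8](/[C:6](C)=[N:10]/C)=[C:7]=[O:3].[C-:2]#[O+:4]`. As drawn, from left to right, this step is a loss of carbon monoxide from a pyrrole-2,3-dione to an imidoylketene. Two bonds break, N10-C2 and C2-C7, so C2 departs with O4 as carbon monoxide. In the same step, C8-C6 drops to a single bond, C7-C8 rises to a double bond, N10-C6 rises to a double bond and C2-O4 rises to a triple bond. This leaves an open chain with a ketene at C7 and an imine at C6.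

The forecaster pictured a single concerted motion in which the pi system reorganises as the two sigma bonds go. It reasoned that such a thermal extrusion should demand heating. The forecaster thought that the methyl groups on N10 and C6 should help push electron density through the ring toward C7. It reasoned that the two adjacent carbonyl carbons should be joined by a weak bond. The forecaster expected both effects to reduce the barrier. For the overall energy, the forecaster reasoned that carbon monoxide should be an excellent small molecule to release. It argued that a ketene should be a less stabilised carbonyl than a ketone, and that the amide stabilisation at C2 should be lost. The forecaster expected the step to be uphill in electronic energy.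

To put numbers on this, the level is ωB97M-V/def2-TZVP//B3LYP-D3(BJ)/def2-SVP in the gas phase and the energies are given in electronic energy, unless something else is named; a barrier is counted from the reactant at its lowest located minimum. For the climb to the saddle point, the calculation gives a 47.8 kcal/mol barrier in electronic energy above the reactant at its lowest located minimum at ωB97M-V/def2-TZVP//B3LYP-D3(BJ)/def2-SVP in the gas phase. The blind forecast of 38.0 kcal/mol for the barrier in electronic energy above the reactant at its lowest located minimum at ωB97M-V/def2-TZVP//B3LYP-D3(BJ)/def2-SVP in the gas phase came out 9.8 kcal/mol too low. The count may also start on the path itself, which yields a 47.8 kcal/mol barrier in electronic energy above the minimum at the reactant end of the path at ωB97M-V/def2-TZVP//B3LYP-D3(BJ)/def2-SVP in the gas phase.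

Across levels, the barrier in electronic energy above the reactant at its lowest located minimum in the gas phase, always with the saddle point and the minima on both sides as optimised at B3LYP-D3(BJ)/def2-SVP, comes to 51.0 kcal/mol at B3LYP-D3(BJ)/def2-SVP, 45.8 kcal/mol at B3LYP-D3(BJ)/def2-TZVP, 59.3 kcal/mol at PBE0-D3(BJ)/def2-SVP, 51.7 kcal/mol at ωB97X-D/def2-TZVP and 47.8 kcal/mol at ωB97M-V/def2-TZVP. Set against B3LYP-D3(BJ)/def2-SVP, B3LYP-D3(BJ)/def2-TZVP//B3LYP-D3(BJ)/def2-SVP lowers the barrier, counted from the reactant at its lowest located minimum, by 5.2 kcal/mol, both in electronic energy in the gas phase. In the same comparison, set against B3LYP-D3(BJ)/def2-SVP, PBE0-D3(BJ)/def2-SVP//B3LYP-D3(BJ)/def2-SVP raises the barrier, counted from the reactant at its lowest located minimum, by 8.3 kcal/mol, both in electronic energy in the gas phase. Finally, set against B3LYP-D3(BJ)/def2-SVP, ωB97X-D/def2-TZVP//B3LYP-D3(BJ)/def2-SVP moves the barrier, counted from the reactant at its lowest located minimum, by 0.7 kcal/mol, which counts as about the same, both in electronic energy in the gas phase.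

As to the energy of the whole step, the blind forecast of 8.0 kcal/mol for the reaction energy in electronic energy between the separate, relaxed molecules of the two sides at ωB97M-V/def2-TZVP//B3LYP-D3(BJ)/def2-SVP in the gas phase came out 25.5 kcal/mol too low. The step comes with a reaction energy of 33.5 kcal/mol in electronic energy between the separate, relaxed molecules of the two sides at ωB97M-V/def2-TZVP//B3LYP-D3(BJ)/def2-SVP in the gas phase. The path itself has a reaction energy of 34.6 kcal/mol in electronic energy between the minima at the two ends of the path at ωB97M-V/def2-TZVP//B3LYP-D3(BJ)/def2-SVP in the gas phase. The path also has a reaction energy of 43.1 kcal/mol in electronic energy between the minima at the two ends of the path at B3LYP-D3(BJ)/def2-SVP in the gas phase.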